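Question: in `CC(O)[NH:3][C:5](=O)[CH:4]=O>>CC(O)[N:3]=[C:5]=O.O=[CH2:4]`, where C4-H3 has to be made and N3-H3 and C5-C4 have to be broken, what does the step consist of and how far is its barrier corrected? In this step a carbon-hydrogen bond forms, a carbon-carbon bond breaks, a hydrogen-nitrogen bond breaks and a carbon-nitrogen single bond becomes a double bond; the steps of its class, steps that start from one molecule, taken from two public data sets and computed anew, all share this pattern of bonds between the same elements. The sorting looks at the changing bonds and at which of them share an atom, at nothing beyond in the molecule; the members hold up to 9 non-hydrogen atoms. The reactant `CC(O)[NH:3][C:5](=O)[CH:4]=O` is one open-chain molecule. N3 is a secondary amide nitrogen: it bears H3, the carbonyl carbon C5, and a carbon that carries a methyl group and a hydroxyl group. C5 bears its carbonyl oxygen and is joined to C4. C4 is an aldehyde carbon, with a doubly bonded oxygen and one hydrogen of its own. N3 and C4 are both bonded to C5, so H3 starts and ends on the two neighbours of one carbon. At the saddle point the reacting atoms N3, C5, C4 and H3 form a ring of four atoms. N3-C5 rises to a double bond in the isocyanate `CC(O)[N:3]=[C:5]=O`, where C5 now bears double bonds to N3 and to its oxygen. The other product is formaldehyde `O=[CH2:4]`, where C4 bears the former H3 and its original hydrogen beside its oxygen. Both barriers count from the minimum at the reactant end of the path, at B3LYP-D3(BJ)/def2-SVP in the gas phase, with geometries and harmonic frequencies of that level; in this class one molecule passes through the saddle point. No vibration is ever at rest; what all of them keep at absolute zero is the zero-point energy, and its change enters the barrier. A correction of -6.2 kcal/mol leads from this step's barrier of 92.1 kcal/mol in electronic energy to 85.9 kcal/mol with zero-point energy. -5.1 kcal/mol is the median correction over 163 of the class's steps, and -6.6 kcal/mol to -3.5 kcal/mol holds four in five of them; the step told here lies inside that range. On a further step of the class take 5.1 kcal/mol off the electronic barrier and keep a margin of 1.6 kcal/mol: that held in at least four of five counted steps. What the median correction gives here, 87.0 kcal/mol, misses the computed 85.9 kcal/mol by 1.1 kcal/mol: inside the margin.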